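`[H]/[N:3]=[C:9](\O)[C:2](=C)[C:5](=O)[NH2:6]`

N3-H6, N6-H6 and C5-C2 are the bonds to be made and broken in `[H]/[N:3]=[C:9](\O)[C:2](=C)[C:5](=O)[NH2:6]>>C=[C:2]=[C:9](O)[NH2:3].O=[C:5]=[NH:6]`. The steps of one class all share one pattern of changing bonds between the same elements; in this step a hydrogen-nitrogen bond forms, a carbon-carbon bond breaks, a hydrogen-nitrogen bond breaks, a carbon-carbon single bond becomes a double bond, a carbon-nitrogen single bond becomes a double bond and a carbon-nitrogen double bond becomes a single bond; the members are steps that start from one molecule, taken from a public data set and computed anew. For the class it counts which bonds change and which of them share an atom, nothing else in the molecule; no member has more than 10 non-hydrogen atoms.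

What does the starting molecule carry at these atoms? In `[H]/[N:3]=[C:9](\O)[C:2](=C)[C:5]([NH2:6])=O`, C2 bears a methylene end by a double bond and is joined by single bonds to C9 and C5. C9 bears a hydroxyl group and a double bond to N3, and N3 carries one hydrogen. C5 bears a carbonyl oxygen and a single bond to N6, and N6 carries two hydrogens, one of them H6.

What happens to the bonds? N6-H6 breaks and N3-H6 forms, with H6 the atom shared by the two bonds. C5-C2 breaks, and the one molecule becomes two. C5-N6 rises to a double bond, C9-C2 rises to a double bond, and C9-N3 drops to a single bond. At the saddle point the reacting atoms form a ring of six atoms.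

What is new in the products? `C=[C:2]=[C:9]([NH2:3])O` is an allene, with C2 between two double bonds, and C9 now bears the hydroxyl group and the amino group of N3. `[NH:6]=[C:5]=O` is isocyanic acid, with C5 doubly bonded to oxygen and to N6, and N6 left with one hydrogen.

Gas phase, electronic energies, barriers from the minimum at the reactant end of the path; the geometries come from B3LYP-D3(BJ)/def2-SVP.

This step's barrier is 49.9 kcal/mol at M06-2X/def2-TZVP and 50.6 kcal/mol at ωB97M-V/def2-TZVP: it moves by +0.7 kcal/mol. Among the 46 steps of its class computed alike the median move is +1.7 kcal/mol; between +1.1 kcal/mol and +2.3 kcal/mol lie eight of ten: this step lies under the lower end of that span.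

The barrier at ωB97M-V/def2-TZVP of a next step computed alike is estimated by its barrier at M06-2X/def2-TZVP with the class's median added, give or take 0.6 kcal/mol: of the steps counted, eight of ten or more bear that out. Left as it stands, this step's 49.9 kcal/mol at M06-2X/def2-TZVP lies 0.7 kcal/mol from its barrier at ωB97M-V/def2-TZVP; with the median added the sum reads 51.6 kcal/mol and misses by 1.0 kcal/mol: outside the allowance; on this step the median added makes the miss larger, not smaller. The 46 steps counted include this step.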